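`CC(=O)c1ccc([C@:1]2(C)[CH2:6][C:9](=O)[O:2]2)cc1`

C1 carries a methyl group and a benzene ring, and inside the lactone ring it is bonded to C6 and O2. C6 is a plain methylene with two hydrogens, and it links C1 to C9. C9 is the carbonyl carbon: it holds its exocyclic carbonyl oxygen and the ring oxygen O2. O2 closes the ring back to C1. The benzene ring has an acetyl group para to the ring carbon bonded to C1, and that acetyl group touches none of the four reacting atoms.

So the starting material, `CC(=O)c1ccc([C@:1]2(C)[CH2:6][C:9](=O)[O:2]2)cc1`, is a cyclic ester with an aryl ketone on its side. Its lactone ring has four members: three carbons and one oxygen. Note to self: C1 is a stereocentre as drawn, with four different groups on it.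

Now the change. The lactone ring comes apart into two molecules: C6-C9 breaks and C1-O2 breaks. The two remaining ring bonds stay, and each gains order: C6-C1 rises to a double bond, and O2-C9 rises to a double bond.

The piece with C1 and C6 is the alkene `CC(=O)c1ccc([C:1](C)=[CH2:6])cc1`. C1 keeps its methyl group and its aryl ring, and C6 is now a methylene end. C1 has stopped being a stereocentre there. The acetyl group comes through untouched, still para on the benzene ring.

The piece with C9 and O2 is carbon dioxide, `O=[C:9]=[O:2]`. C9 keeps the carbonyl oxygen it already had, and O2, the old ring oxygen, is its second oxygen. No hydrogen moves, and every atom of the lactone ends up in one of these two products.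

This reaction's class has a card, which rests on 30 reactions of our own computing; each is, as drawn, a loss of carbon dioxide from a beta-lactone ([2+2] cycloreversion to an alkene), and has a path that joins its two ends; all of them start from a 4,4-disubstituted beta-lactone, and vary in the group on the ring carbon of the beta-lactone that bears the ring oxygen and a methyl group. A barrier counts from the minimum at the reactant end of the path; all energies are electronic, at ωB97M-V/def2-TZVP//B3LYP-D3(BJ)/def2-SVP in the gas phase. The card's median barrier is 38.9 kcal/mol, and eight of ten of its barriers lie between 36.6 kcal/mol and 41.0 kcal/mol. As an estimate for a member left out, the median of the others has a mean absolute error of 1.5 kcal/mol; for 70% of the members it lies within two kcal/mol. Made without this reaction, the estimate is 38.9 kcal/mol. Calculated, the barrier is 38.5 kcal/mol. That lies inside the span of the card's middle eight tenths. The estimate missed by 0.4 kcal/mol, too high; that is smaller than the card's mean error of 1.5 kcal/mol. At the saddle point, C6-C9: between 1.69 Å and 1.76 Å in eight of ten of the card's reactions, 1.73 Å by the card's estimate, 1.73 Å in the calculation; C1-O2: between 2.18 Å and 2.29 Å in eight of ten of the card's reactions, 2.23 Å by the card's estimate, 2.23 Å in the calculation. By how far its bonds have changed, this is a central transition state.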